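The ring in which the bonds change has six atoms, and the drawn reaction shows which: `c1csc(/[CH:3]=[CH:2]/[CH:1]=[CH2:4])c1.CC(=O)OC[CH:5]=[O:8]>>CC(=O)OC[C@H:5]1[C@H:3](c2cccs2)[CH:2]=[CH:1][CH2:4][O:8]1`. As drawn, from left to right, this step is a hetero-Diels-Alder reaction of a diene with a heterodienophile. C3, C2, C1 and C4 are the four-carbon chain of `[CH2:4]=[CH:1]/[CH:2]=[CH:3]/c1cccs1`, with the thiophene ring on C3 and a methylene end at C4. C5 and O8 are the aldehyde group of `CC(=O)OC[CH:5]=[O:8]`, and C5 carries the acetoxymethyl group. Two bonds form, C3-C5 and C4-O8. C5-O8, C3-C2 and C1-C4 each drop to a single bond, and C2-C1 rises to a double bond. The saddle point here is the exo one, with acetoxymethyl as the reference group.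

Before I plan around this step I want its barrier, and that one word hides some choices. How high is the saddle point? Counted from where? And how far does the figure move when the same geometries go to other levels?

For everything that comes, unless the sentence names something else, read every energy as electronic energy at ωB97M-V/def2-TZVP on geometries from B3LYP-D3(BJ)/def2-SVP in the gas phase and every barrier as measured from the separated molecules. On that footing the step has a barrier that comes to 25.8 kcal/mol in electronic energy above the separated molecules at ωB97M-V/def2-TZVP//B3LYP-D3(BJ)/def2-SVP in the gas phase.

Two molecules about to react can also sit together as a complex, and that minimum gives a second starting point. The same saddle point then has a barrier that comes to 29.6 kcal/mol in electronic energy above the complex of the two partners at ωB97M-V/def2-TZVP//B3LYP-D3(BJ)/def2-SVP in the gas phase. How far apart do the two starting points lie at the level of the geometries themselves? Counted from the complex of the two partners the barrier in electronic energy at B3LYP-D3(BJ)/def2-SVP in the gas phase is 6.0 kcal/mol higher than counted from the separated molecules. The depth of the complex is no sharp number here: in a double-zeta basis close partners borrow each other's basis functions, and that lowers both the complex and the transition state by a few kcal/mol against the separated molecules.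

Now hold the structures still and change only the way the energy is worked out. The barrier in electronic energy above the separated molecules in the gas phase, always with the saddle point and the minima on both sides as optimised at B3LYP-D3(BJ)/def2-SVP, comes to 20.1 kcal/mol at B3LYP-D3(BJ)/def2-SVP, 19.4 kcal/mol at B3LYP-D3(BJ)/6-31G(d), 21.8 kcal/mol at M06-2X/6-31G(d), 25.9 kcal/mol at M06-2X/def2-TZVP and 25.8 kcal/mol at ωB97M-V/def2-TZVP. How does each of the others sit against the level that made the geometries? Set against B3LYP-D3(BJ)/def2-SVP, B3LYP-D3(BJ)/6-31G(d)//B3LYP-D3(BJ)/def2-SVP moves the barrier, counted from the separated molecules, by 0.7 kcal/mol: the two values count as about the same; both barriers are in electronic energy in the gas phase. Next, set against B3LYP-D3(BJ)/def2-SVP, M06-2X/6-31G(d)//B3LYP-D3(BJ)/def2-SVP raises the barrier, counted from the separated molecules, by 1.7 kcal/mol; both barriers are in electronic energy in the gas phase. In the third comparison, set against B3LYP-D3(BJ)/def2-SVP, M06-2X/def2-TZVP//B3LYP-D3(BJ)/def2-SVP raises the barrier, counted from the separated molecules, by 5.8 kcal/mol; both barriers are in electronic energy in the gas phase.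

Where does all this lead? The step ends at `CC(=O)OC[C@@H]1OCC=C[C@H]1c1cccs1`, with the new ring closed. The path has a reaction energy of -17.8 kcal/mol in electronic energy between the minima at the two ends of the path at B3LYP-D3(BJ)/def2-SVP in the gas phase. It also has a reaction energy of -22.2 kcal/mol in electronic energy between the minima at the two ends of the path at ωB97M-V/def2-TZVP//B3LYP-D3(BJ)/def2-SVP in the gas phase.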